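Pentafluorophenyl member: `[CH:1]#[N+:8][NH-:5].Fc1c(F)c(F)c([C:6]#[CH:2])c(F)c1F>>Fc1c(F)c(F)c(-[c:6]2[nH:5][n:8][cH:1][cH:2]2)c(F)c1F`

3,5-difluorophenyl member: `[CH:1]#[N+:8][NH-:5].Fc1cc(F)cc([C:6]#[CH:2])c1>>Fc1cc(F)cc(-[c:6]2[nH:5][n:8][cH:1][cH:2]2)c1`

The pair shown is made of two reactions of a single class: each time, from left to right as drawn, a 1,3-dipolar cycloaddition of a nitrile imine to an alkyne.

Same in both: the left-hand side holds the three-atom partner `[CH:1]#[N+:8][NH-:5]`, with C1 triply bonded to N8 and N8 singly bonded to N5, which carries one hydrogen. N8 has a formal positive charge and N5 a formal negative charge. The second molecule on that side is a terminal alkyne, with C2 carrying hydrogen and C6 carrying the aryl group: `Fc1c(F)c(F)c([C:6]#[CH:2])c(F)c1F` for the pentafluorophenyl member, `Fc1cc(F)cc([C:6]#[CH:2])c1` for the 3,5-difluorophenyl member. The right-hand side is one neutral molecule, `Fc1c(F)c(F)c(-[c:6]2[nH:5][n:8][cH:1][cH:2]2)c(F)c1F` and `Fc1cc(F)cc(-[c:6]2[nH:5][n:8][cH:1][cH:2]2)c1` in the same order, with a five-membered ring running C6, N5, N8, C1, C2 and back to C6. New on that side, for both reactions: C1-C2 and N5-C6, so two bonds form. No bond breaks as drawn. C1-N8 and C2-C6 are drawn triple on the left and as ring bonds on the right, and the formal charges on N8 and N5 are gone. The changed group is the aryl ring on C6. C6 is itself an atom whose bonds change, so the group sits directly on a reacting atom on both sides: on the alkyne carbon at the left, on the ring carbon bonded to N5 and C2 at the right. The pentafluorophenyl group has fluorine at all five open ring positions; the 3,5-difluorophenyl group has fluorine at two of them and hydrogen at the other three, all of these positions further off from C6.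

Lower means further towards the negative; at 1.0 kcal/mol or less apart, two reaction energies are too close to call; what is compared throughout is the electronic reaction energy in the gas phase; reactants and products keep the structures optimised at B3LYP-D3(BJ)/def2-SVP, at whichever level their energy is computed; a reaction energy is, for both members, the difference between the separate, relaxed molecules of the two sides, left-hand side subtracted from right-hand side.

Taken at B3LYP-D3(BJ)/def2-SVP, the reaction energy is -112.6 kcal/mol in the pentafluorophenyl member's case and -110.9 kcal/mol in the 3,5-difluorophenyl member's; the pentafluorophenyl member's reaction energy is the lower of the two, by 1.7 kcal/mol.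

The pentafluorophenyl member has a reaction energy of -112.6 kcal/mol at ωB97M-V/def2-TZVP, the 3,5-difluorophenyl member one of -111.9 kcal/mol, 0.7 kcal/mol from each other: no lower member is named.

The 3,5-difluorophenyl member's reaction energy less the pentafluorophenyl member's equals the energy of an exchange on paper, in which the 3,5-difluorophenyl member's reaction runs forwards and the pentafluorophenyl member's backwards.

The pentafluorophenyl member's reaction energy shifts by 0.0 kcal/mol between B3LYP-D3(BJ)/def2-SVP and ωB97M-V/def2-TZVP; the 3,5-difluorophenyl member's shifts by -1.0 kcal/mol; the difference between the two changes by 1.0 kcal/mol, from +1.7 kcal/mol to +0.7 kcal/mol.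

The count for this class covers 190 pairs built from 199 reactions: the median sizes are 2.0 kcal/mol for the shift of a reaction energy and 0.4 kcal/mol for the change of a difference; in eight pairs out of ten the change stays at 1.1 kcal/mol or less; a lower member can be named at B3LYP-D3(BJ)/def2-SVP in 136 pairs: at ωB97M-V/def2-TZVP the same member is lower in 126, the other in none, and the call is too close in 10; the pairs counted for the class include this pair.

If a further pair from the class is to be judged, the difference at ωB97M-V/def2-TZVP can be put equal to the one at B3LYP-D3(BJ)/def2-SVP, a rule that is off by 1.1 kcal/mol or less eight times out of ten; in 126 of the 136 ranked pairs the lower member stays the same; a difference changes by 0.4 kcal/mol in the median, a reaction energy on its own shifts by 2.0 kcal/mol: at least twice as much; agreement between the two settings is counted; the accuracy of either level is a separate matter.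

Carried over unchanged, this pair's difference would be off by 1.0 kcal/mol, within the 1.1 kcal/mol allowed; the ranking that can be given at B3LYP-D3(BJ)/def2-SVP, with the pentafluorophenyl member lower, is too close to call at ωB97M-V/def2-TZVP.

How often such an estimate holds was counted on some computed cases of the class; for further cases it may hold less often.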